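At the reactant end of the path, the atoms carry the bonds drawn on the left of `CN(C)C(=O)[CH:9]=[N+:1]=[N-:8].C[C:2]#[C:4]c1ccoc1>>CN(C)C(=O)[C@@H:9]1[N:1]=[N:8][C:2](C)=[C:4]1c1ccoc1`. The step drawn here, read from left to right, is a 1,3-dipolar cycloaddition of a diazo compound to an alkyne. In the diazo compound `CN(C)C(=O)[CH:9]=[N+:1]=[N-:8]`, C9 bears one hydrogen and the dimethylamide group and is joined to N1, which carries the formal positive charge; the terminal atom N8 carries the formal negative charge. In the alkyne `C[C:2]#[C:4]c1ccoc1`, C2 bears a methyl group, C4 bears a furan ring, and these two carbons share a triple bond.

Reading across the arrow to `CN(C)C(=O)[C@@H:9]1[N:1]=[N:8][C:2](C)=[C:4]1c1ccoc1`, two bonds form. C9-C4 links the carbon with the dimethylamide group to the carbon with the furan ring. N8-C2 links the terminal nitrogen to the carbon with the methyl group. C9, N1, N8, C2 and C4 thereby close a ring of five atoms. C9-N1 drops to a single bond, and C4-C2 drops to a double bond. N1-N8 is drawn double on both sides of the arrow. The drawn ring thus holds two double bonds, N1-N8 and C4-C2, and C9 is its one ring atom with four single bonds. The furan ring, the methyl group and the dimethylamide group stay attached to the atoms that carry them on the left.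

Two conventions apply to the numbers on this path. What follows is electronic energy at B3LYP-D3(BJ)/def2-SVP in the gas phase, with each barrier counted from the complex of the two partners, wherever nothing else is named. The bond orders are of Wiberg's kind, in the IAO basis.

The atoms to watch are C9, C4, N8 and C2, the ends of the two new bonds: 2% of the way along the stretch of the path in which the bonds change, the electronic energy at B3LYP-D3(BJ)/def2-SVP in the gas phase lies 15.3 kcal/mol above the complex of the two partners; C9-C4 measures 2.62 Å (bond order 0.06), N8-C2 measures 2.59 Å (0.05). Where does the transition state lie? The transition state is reached at 33% of the stretch of the path in which the bonds change. The atoms to read there are again C9, C4, N8 and C2: 33% of the way along the stretch of the path in which the bonds change, the electronic energy at B3LYP-D3(BJ)/def2-SVP in the gas phase lies 23.0 kcal/mol above the complex of the two partners; C9-C4 measures 2.28 Å (bond order 0.30), N8-C2 measures 2.25 Å (0.28). At 33% of that stretch the path is not yet at its end: the energy there lies 66.7 kcal/mol above the minimum at the product end of the path. The step has a reaction energy of -43.7 kcal/mol between the minima at the two ends of the path, in electronic energy at B3LYP-D3(BJ)/def2-SVP in the gas phase.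

How high is the barrier of this step? The crossing costs a 23.0 kcal/mol barrier above the complex of the two partners, in electronic energy at B3LYP-D3(BJ)/def2-SVP in the gas phase. Beside it stands a 25.2 kcal/mol barrier above the complex of the two partners, in electronic energy at ωB97M-V/def2-TZVP//B3LYP-D3(BJ)/def2-SVP in the gas phase. How far have the bond changes come at the transition state? Judged by how far the bond changes have come at the transition state, 27% on average (under 40% early, over 60% late), the transition state is early; the per cent of the stretch says where it lies on the way, which is another measure. Along the path the bonds change in one stage.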